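Reactant end of the path, every bond still as drawn on the left: `C[B:8](C)[CH2:2][C:4](c1ccc(C(F)(F)F)cc1)=[O:6]>>C[B:8](C)[O:6][C:4](c1ccc(C(F)(F)F)cc1)=[CH2:2]`. The step drawn here, read from left to right, is a 1,3-shift of boron from carbon to oxygen in an alpha-boryl ketone.

The left-hand molecule is an aryl ketone with a dimethylboryl group on the carbon next to the carbonyl. Start with boron: B8 has three neighbours, two methyl groups and C2. C2 is a methylene carbon with two hydrogens, and its other two bonds go to B8 and C4. C4 is the carbonyl carbon: it has a double bond to O6, a single bond to C2 and a single bond to the benzene ring. O6 is bound to C4 and to nothing else at this end. The ring has a trifluoromethyl group para to the ring carbon that bears C4.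

The right-hand molecule is a boron enolate, an isomer of the left-hand one: the same atoms, joined differently. B8 again has three neighbours, the same two methyl groups and now O6 in the place of C2. O6 links B8 to C4. C4 is double-bonded to C2, and C2 is now a methylene end with its two hydrogens. The aryl group stays on C4, and the trifluoromethyl group stays where it was on the ring. Both molecules are neutral as drawn, with no formal charge on any atom.

Four bonds change between the two ends. B8-O6 forms. B8-C2 breaks. C2-C4 rises to a double bond. C4-O6 drops to a single bond. One new bond appears at boron, one is lost at boron, and the other two lie in the chain C2, C4, O6, where the double bond moves from one side of C4 to the other. The bonds from boron to the two methyl groups, the bond from C4 to the ring and the ring itself are the same on both sides of the arrow. At the reacting atoms, then: two methyl groups on B8, two hydrogens on C2, the aryl group with its trifluoromethyl group on C4, and O6 bare at the start.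

How far a bond has come means the share that it has made of its change in Wiberg bond order between the path's two ends; energies are electronic, at B3LYP-D3(BJ)/def2-SVP, in the gas phase, counted from the minimum at the reactant end of the path. 8.4 kcal/mol is the barrier, -18.7 kcal/mol the reaction energy. The saddle point in numbers: B8-O6 1.57 Å (bond order 0.71) and B8-C2 1.89 Å (bond order 0.55). 51%: so far, on the mean, the two forming and breaking bonds have come at the saddle point; over 32 steps of the class, computed alike, the median is 52%, and the middle eight tenths run from 50% to 54%: this step lies at the lower edge of that span, within a point of its end. These steps split at their median reaction energy, -14.0 kcal/mol: the more downhill half has its saddle points at a median of 51%, the other half at 52%: within a point of each other: in this class the two halves do not part; this step is of the more downhill half. From class to class: of the 116 classes computed alike, the third whose median reaction energies are the most downhill (-107.7 kcal/mol to -31.9 kcal/mol) has its classes' saddle points at a median of 27%, the middle third 40%, the third at the uphill end (-6.0 kcal/mol to +37.8 kcal/mol) 51%; this step's class, at -14.0 kcal/mol, is of the middle third; for related steps textbooks know this direction, the more downhill the earlier the saddle point, as the Hammond postulate. A next step of this step's class has 2 points to allow for around the class's median: eight of ten or more of its steps keep within that.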